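How close can a forecast made from the structures alone come to the barrier and the geometry of this step?

Let us begin with what the forecaster could see, and what it could not. It had the structures, the bonds that change, the level, the medium and the question asked. It had no number from the calculation.

The reaction as drawn is `C/[N:5]=[CH:6]\N.N#[C:8][NH:4]N>>C[N:5]([C:8]#N)[CH:6](N)[NH:4]N`. Partner A is `C/[N:5]=[CH:6]\N`, which bears N5 and C6, and partner B is `N#[C:8][NH:4]N`, which bears N4 and C8. Partner A carries a methyl group on N5 and an amino group on C6, with a double bond between C6 and N5. Partner B carries a cyano group on N4, and N4 also bears a terminal amino group. Reading across the arrow, C6-N4 forms, N5-C8 forms and N4-C8 breaks, while C6-N5 drops to a single bond. The cyano group thus moves from N4 to N5, and N4 adds to C6. At the transition state the reacting atoms N5, C6, N4 and C8 form a ring of four atoms.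

From these structures the forecaster reasoned that the orbital alignment in a four-membered ring would be poor. It expected a further cost from bringing two molecules together. The forecaster concluded that both costs would enter its barrier estimate. The forecaster reasoned that the methyl group on N5 and the amino group on C6 would make N5 a good acceptor for the electrophilic cyano carbon C8. It thought the cyano group would make N4 a poorer nucleophile toward C6 and a better leaving partner for C8. The terminal amino group was thought to raise the nucleophilicity of N4. The forecaster pictured a central transition state. It guessed a definite length for each of the two forming bonds, with N5-C8 slightly shorter than C6-N4. The forecaster expected that difference since the linear cyano carbon would engage the lone pair of N5 readily.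

Now for the calculation, beginning with the height of the climb. One convention comes with it: barriers are counted from the separated molecules; unless something else is named they are given in electronic energy, in the gas phase, at M06-2X/def2-TZVP//B3LYP-D3(BJ)/def2-SVP. For this step the calculation gives a barrier in electronic energy above the separated molecules at M06-2X/def2-TZVP//B3LYP-D3(BJ)/def2-SVP in the gas phase that comes to 45.9 kcal/mol. The blind forecast of 40.0 kcal/mol for the barrier in electronic energy above the separated molecules at M06-2X/def2-TZVP//B3LYP-D3(BJ)/def2-SVP in the gas phase came out 5.9 kcal/mol too low.

Next comes the geometry of the saddle point, which has a single imaginary frequency of 343i cm-1. The path runs in one stage. Which bond carries the motion? Of the stretching of the three forming and breaking bonds in the imaginary mode, C6-N4 makes up 81%.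

For the new bond on C6, the optimised structure has C6-N4 at 1.98 Å at the transition state. The forecast of 2.00 Å for C6-N4 came out 0.02 Å too long, which counts as a hit. On the other side of the ring stands N5-C8 at 1.51 Å. The forecast of 1.90 Å for N5-C8 came out 0.39 Å too long. The bond that the cyano group leaves begins with N4-C8 at 1.33 Å at the reactant end of the path, and next comes N4-C8 at 1.53 Å at the transition state. Compare the two bonds at C8: N5-C8 at the transition state, 1.51 Å, and N4-C8, 1.53 Å, are about the same.

One definition is needed now: by bond order is meant the Wiberg bond order in the IAO basis, by charge the IAO charge, at B3LYP-D3(BJ)/def2-SVP. In these terms the saddle point has a C6-N4 bond order of 0.44 at the transition state, an N5-C8 bond order of 0.80 and an N4-C8 bond order of 0.77. The bond C6-N5 comes with a C6-N5 bond order of 1.15.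

How far along is each bond, then? C6-N4 has covered 44% of the way to its product bond order, and N5-C8 has covered 66% of the way to its product bond order. N4-C8 has covered 37% of the way to its product bond order. On average the three forming and breaking bonds stand at 49% of their change in bond order. The blind forecast that the transition state would be central holds: this is a central transition state.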